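Question: for the addition of `C/[CH:6]=[CH:7]\N` to `[O:2]=[C:5](O)O`, how high is the barrier at each level of theory applied to the same set of optimised structures?

At the saddle point the reacting atoms C5, O2, C7 and C6 form a ring of four atoms, and every bond that changes lies in it. The labelled equation is `O[C:5](O)=[O:2].C/[CH:6]=[CH:7]\N>>C[CH:6]1[C:5](O)(O)[O:2][CH:7]1N`. In `O[C:5](O)=[O:2]` the carbon C5 carries two hydroxyl groups and a double bond to O2. In `C/[CH:6]=[CH:7]\N` the carbon C6 bears a methyl group, C7 bears the amino group, and a double bond joins them. Two bonds form: C6-C5 is a new bond between the two carbons, and C7-O2 is a new bond between carbon and oxygen. C7-C6 drops to a single bond, and C5-O2 drops to a single bond as well. The product `C[CH:6]1[CH:7](N)[O:2][C:5]1(O)O` is an oxetane that keeps both hydroxyl groups on C5, the methyl group on C6 and the amino group on C7.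

What does this step cost in energy, and how does the answer depend on the level that is asked? The convention comes before any energy: barriers are counted from the separated molecules; unless something else is named they are given in electronic energy, in the gas phase, at B3LYP-D3(BJ)/def2-SVP. The geometries belong to that level, and every other level is a single point on them.

For the barriers, with the saddle point and the minima on both sides kept as optimised at B3LYP-D3(BJ)/def2-SVP, the barrier in electronic energy above the separated molecules in the gas phase comes to 35.1 kcal/mol at B3LYP-D3(BJ)/def2-SVP, 40.7 kcal/mol at B3LYP/def2-SVP, 34.7 kcal/mol at M06-2X/def2-TZVP and 33.4 kcal/mol at ωB97M-V/def2-TZVP.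

Now the shifts against the geometry's own level, in the same order of levels. Beginning with the level that shares the basis set of the geometries, going from B3LYP-D3(BJ)/def2-SVP to B3LYP/def2-SVP//B3LYP-D3(BJ)/def2-SVP, in electronic energy in the gas phase, raises the barrier, counted from the separated molecules, by 5.7 kcal/mol. For the next level, going from B3LYP-D3(BJ)/def2-SVP to M06-2X/def2-TZVP//B3LYP-D3(BJ)/def2-SVP, in electronic energy in the gas phase, moves the barrier, counted from the separated molecules, by 0.4 kcal/mol, which counts as about the same. For the remaining level, going from B3LYP-D3(BJ)/def2-SVP to ωB97M-V/def2-TZVP//B3LYP-D3(BJ)/def2-SVP, in electronic energy in the gas phase, lowers the barrier, counted from the separated molecules, by 1.6 kcal/mol.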